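The bonds that have to be made and broken can be read from the reaction as drawn, `COC(=O)[N-:5]/[N+:7](C)=[N:6]/C.C[C:1]#[CH:3]>>COC(=O)[N:5]1[N:7](C)[N:6](C)[C:1](C)=[CH:3]1`. N6-C1 and N5-C3 are the two new bonds, and none of the drawn bonds breaks outright. N6-N7, drawn as a double bond in the reactant, drops to a single bond, and C1-C3 goes from a triple bond to a double bond. N5 carries the ester group and the formal negative charge, N7 carries a methyl group and the formal positive charge, and N6 carries the other methyl group. In the second reactant, C1 bears a methyl group and C3 bears the hydrogen. N6 is thus joined to the carbon with the methyl group and N5 to the carbon with the hydrogen, and the product holds a five-membered ring of N5, N7, N6, C1 and C3, with three nitrogen atoms and two carbon atoms. As drawn, from left to right, this step is a 1,3-dipolar cycloaddition of an azimine to an alkyne.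

The saddle point of this step and the minima on both sides were optimised at B3LYP-D3(BJ)/def2-SVP in the gas phase. Every other level named here is a single point on those geometries. How high is the barrier on the way to the ring? And what becomes of that number when the same structures are taken to other levels? What follows is electronic energy at B3LYP-D3(BJ)/def2-SVP in the gas phase wherever nothing else is named, with each barrier counted from the separated molecules.

The first single point keeps the basis set of the optimisation: going from B3LYP-D3(BJ)/def2-SVP to B3LYP/def2-SVP//B3LYP-D3(BJ)/def2-SVP, in electronic energy in the gas phase, raises the barrier, counted from the separated molecules, by 7.3 kcal/mol. The second takes a different basis set: going from B3LYP-D3(BJ)/def2-SVP to B3LYP-D3(BJ)/def2-TZVP//B3LYP-D3(BJ)/def2-SVP, in electronic energy in the gas phase, raises the barrier, counted from the separated molecules, by 5.3 kcal/mol. The third pairs another density functional with that second basis set: going from B3LYP-D3(BJ)/def2-SVP to M06-2X/def2-TZVP//B3LYP-D3(BJ)/def2-SVP, in electronic energy in the gas phase, raises the barrier, counted from the separated molecules, by 7.4 kcal/mol.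

Now the barriers themselves, with the level of the optimisation at the head and the others in the same order. Keeping the structures of the saddle point and of the minima on both sides as B3LYP-D3(BJ)/def2-SVP gave them, the barrier in electronic energy above the separated molecules in the gas phase is 8.1 kcal/mol at B3LYP-D3(BJ)/def2-SVP, 15.4 kcal/mol at B3LYP/def2-SVP, 13.4 kcal/mol at B3LYP-D3(BJ)/def2-TZVP and 15.5 kcal/mol at M06-2X/def2-TZVP.

How far apart in energy do the separated reactants and the ring lie? For the level of the optimisation, the calculation finds a reaction energy of -64.9 kcal/mol in electronic energy between the separate, relaxed molecules of the two sides at B3LYP-D3(BJ)/def2-SVP in the gas phase. The first single point on the same minima comes to a reaction energy of -58.1 kcal/mol in electronic energy between the separate, relaxed molecules of the two sides at B3LYP/def2-SVP//B3LYP-D3(BJ)/def2-SVP in the gas phase. The second has a reaction energy of -55.6 kcal/mol in electronic energy between the separate, relaxed molecules of the two sides at B3LYP-D3(BJ)/def2-TZVP//B3LYP-D3(BJ)/def2-SVP in the gas phase. The third closes the series with a reaction energy of -60.9 kcal/mol in electronic energy between the separate, relaxed molecules of the two sides at M06-2X/def2-TZVP//B3LYP-D3(BJ)/def2-SVP in the gas phase.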